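The task is to follow the reaction `Cl[C:9]#[N+:1][N-:4]c1ccccc1.Brc1ccc([C:6]#[CH:7])cc1>>Cl[c:9]1[n:1][n:4](-c2ccccc2)[c:6](-c2ccc(Br)cc2)[cH:7]1` along its path, from the reactant end to the product end, and to say where the transition state lies, how high it stands and in what order the new bonds form.

Five atoms make up the ring in which the bonds change: C9, N1, N4, C6 and C7. Three of them come from the nitrile imine `Cl[C:9]#[N+:1][N-:4]c1ccccc1`, where C9 carries the chlorine atom and is triply bonded to N1, which has a formal positive charge, and N1 is bonded to N4, which has a formal negative charge and carries the phenyl group. The other two come from the alkyne `[CH:7]#[C:6]c1ccc(Br)cc1`, where C6 carries the bromophenyl group and is triply bonded to C7, the terminal carbon with its hydrogen. Two bonds form: C9-C7 joins the chlorine-bearing carbon to the terminal alkyne carbon, and N4-C6 joins the phenyl-bearing nitrogen to the carbon that holds the bromophenyl group. The product `Cl[c:9]1[cH:7][c:6](-c2ccc(Br)cc2)[n:4](-c2ccccc2)[n:1]1` has a five-membered ring with two nitrogen atoms side by side, and both formal charges are gone from the drawing. In that ring the chlorine atom stays on C9, the phenyl group on N4 and the bromophenyl group on C6, while C7 keeps its hydrogen.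

The step drawn here, read from left to right, is a 1,3-dipolar cycloaddition of a nitrile imine to an alkyne.

The numbers come next. Unless something else is named, an energy here is an electronic energy at B3LYP-D3(BJ)/def2-SVP in the gas phase, and a barrier is counted from the complex of the two partners. The bond orders are of Wiberg's kind, in the IAO basis and the charges are IAO charges.

Where on the path does the transition state lie? The transition state comes at 13% of the stretch of the path in which the bonds change. Judged by how far the bond changes have come at the transition state, 12% on average (under 40% early, over 60% late), the transition state is early; the per cent of the stretch says where it lies on the way, which is another measure.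

How high is it? The calculation finds a 5.9 kcal/mol barrier above the complex of the two partners, in electronic energy at B3LYP-D3(BJ)/def2-SVP in the gas phase, with a 9.8 kcal/mol barrier above the complex of the two partners, in electronic energy at ωB97M-V/def2-TZVP//B3LYP-D3(BJ)/def2-SVP in the gas phase beside it.

The atoms to look at are C9 and C7, then N4 and C6. At 13% of the stretch of the path in which the bonds change the electronic energy at B3LYP-D3(BJ)/def2-SVP in the gas phase is 5.9 kcal/mol above the complex of the two partners, with C9-C7 at 2.30 Å (bond order 0.22), N4-C6 at 2.80 Å (0.09).

Do C9-C7 and N4-C6 change together or one after the other? Along the path N4-C6 lags behind C9-C7. C9-C7 is half changed at 35% of the stretch of the path in which the bonds change, and N4-C6 is half changed at 69% of that stretch. The path runs in one stage.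

Next the eye goes to N4 and C6. At 76% of the stretch of the path in which the bonds change the electronic energy at B3LYP-D3(BJ)/def2-SVP in the gas phase is 48.0 kcal/mol below the complex of the two partners, with C9-C7 at 1.49 Å (bond order 1.10), N4-C6 at 1.90 Å (0.75). The path goes on beyond the point at 76% of that stretch: the energy there is still 54.4 kcal/mol above the minimum at the product end of the path. The calculation gives a reaction energy of -102.4 kcal/mol between the minima at the two ends of the path, in electronic energy at B3LYP-D3(BJ)/def2-SVP in the gas phase.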